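`C[N:10](C)/[C:13](O)=[C:14](/N)[C:9]#N` opens the first reaction, and `C[C@@H:2]([OH:6])[CH2:7][NH:12][CH:3]=O` opens the second.

The opening structure with the cyano group centres on a carbon-carbon double bond between C13 and C14. C13 carries a dimethylamino group through N10, and it carries a hydroxyl group. C14 carries an amino group and a cyano group, whose carbon is C9. Neither C13 nor C14 bears a hydrogen. The hydrogens of this molecule sit on the two methyl groups of N10, on the hydroxyl oxygen and on the amino nitrogen.

The other opening structure is an open chain that runs through C2, C7, N12 and C3. C2 is a stereocentre: it bears a methyl group, one hydrogen and the hydroxyl oxygen O6, whose hydrogen is H6. C7 is a methylene group. N12 carries one hydrogen and links C7 to C3. C3 is the carbon of a formyl group, with its oxygen and one hydrogen of its own. H6 is the one hydrogen in this molecule that is named here, after the oxygen that bears it.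

The cyano compound ends as `C[N:10](C)[C:9]#N` and `N[C:14]#[C:13]O`. N10-C9 forms: the cyano group now stands on the dimethylamino nitrogen. C14-C9 breaks: the cyano group has left the carbon that held it. N10-C13 breaks: the dimethylamino group has left its carbon too. C13 and C14 stay bonded to each other and keep their hydroxyl and amino groups, and the double bond between them is drawn as a triple bond in the product. Every hydrogen stays on the atom that held it. At the transition state the reacting atoms N10, C9, C14 and C13 form a ring of four atoms.

The chain ends as `C[CH:2]=[O:6]`, `[NH:12]=[CH2:7]` and `O=[CH2:3]`. O6-H6 breaks. C3-H6 forms: H6 has crossed from the hydroxyl oxygen to the formyl carbon. C2-C7 breaks, and the chain is cut between the carbon bearing O6 and the methylene group. N12-C3 breaks, and the chain is cut again between the nitrogen and the formyl carbon. C2-O6 rises to a double bond: the methyl group now sits on a carbonyl carbon, and the stereocentre is gone. C7-N12 rises to a double bond: the methylene carbon and the nitrogen are left as a unit of their own. C3 keeps its oxygen and now holds two hydrogens, the former H6 among them. At the transition state the reacting atoms H6, O6, C2, C7, N12 and C3 form a ring of six atoms.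

The two drawings share some features. Each reaction breaks one carbon-carbon bond and one carbon-nitrogen bond, and neither reactant as drawn holds a ring. They part in other features. The one new bond of the first reaction joins carbon to nitrogen, and the one new bond of the second reaction joins carbon to hydrogen. The first reaction starts from a double bond between carbons and ends with a triple bond between them, and its cyano group survives on a new atom. The second reaction starts from a chain of single bonds bearing a formyl group, and it ends with two carbonyl groups and a carbon-nitrogen double bond.

Across the two drawings, in the second reaction a hydrogen is among the atoms whose bonds form or break, in the first reaction none is; both start from one molecule and end as more than one; the two are paired because their electronic barriers lie within 5.0 kcal/mol, their heavy atoms within three, they share no molecule and are not of one class.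

Each barrier is counted from the minimum at the reactant end of the path; all stand at ωB97M-V/def2-TZVP on geometries from B3LYP-D3(BJ)/def2-SVP in the gas phase. A frequency calculation at B3LYP-D3(BJ)/def2-SVP gives the zero-point and thermal terms; the temperature is 298.15 K.

For the first reaction, in kcal/mol: 93.9 in electronic energy, 91.6 with zero-point energy, 91.4 as an enthalpy, 91.7 as a free energy (harmonic, 1 atm), 91.8 as a free energy (low modes after Grimme, 1 M).

The barrier of the second reaction, kind by kind, in kcal/mol: 92.2 (electronic energy), 86.4 (with zero-point energy), 86.3 (enthalpy), 87.0 (free energy, harmonic, 1 atm), 86.6 (free energy, low modes after Grimme, 1 M).

From 1 atm to 1 M neither free-energy barrier moves: in each reaction one species becomes one saddle point. Apart from the standard state, the last step moves the first reaction's barrier by +0.1 and the second's by -0.4 kcal/mol: the low modes' treatment after Grimme.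

The first reaction's barrier is the higher in both: by 1.7 kcal/mol in electronic energy and by 5.2 kcal/mol in free energy (low modes after Grimme, 1 M), a gap wider by 3.5 kcal/mol. Zero-point energy changes the first reaction's barrier less the second's by +3.5, the step to enthalpy by -0.1, the step to free energy by -0.4 and the last step by +0.5 kcal/mol; a plus raises the first reaction's barrier against the second's. No other step moves the gap as far as zero-point energy does; in 81 of every 100 pairs of this kind (a hydrogen at the changing bonds in one reaction alone; both from one molecule to more than one) chosen as this one is, computed alike, in which one step leads at all, the same step leads. Zero-point energy shifts the second reaction's barrier by -5.8 and the first reaction's by -2.3 kcal/mol; the lower of the two steps is the second reaction's.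

O6-H6 breaks at the hydroxyl group on C2, at the other end of the chain from C3.

Before anything changes the first reaction has nine bonds to hydrogen as drawn, the second nine. Above 2,500 cm-1 the first reaction has nine modes in the reactant and nine at the saddle point, the second nine and eight; in both the first count equals the number of bonds to hydrogen atoms; in the second reaction one bond to hydrogen breaks, O6-H6, and one such mode is missing at the saddle point; in the first reaction none breaks and none is missing.

The modes above 2,500 cm-1 move the first reaction's barrier by -0.4 and the second's by -5.1 kcal/mol: the second reaction's part is the lower; all other modes together move the first's by -1.9 and the second's by -0.7 kcal/mol.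

In this pair, as in 82 of 100 of its kind, the lower zero-point step is that of the reaction with a hydrogen among the atoms whose bonds form or break; here every pair of the kind is counted, whichever step leads, and only the two zero-point steps are compared.

Stretches of bonds to hydrogen make up the modes above 2,500 cm-1; the second reaction's saddle point has one such stretch fewer than the reactant, that of the bond to hydrogen that breaks, and that stretch's zero-point energy comes off the barrier; the modes above 2,500 cm-1 put 4.7 kcal/mol between the two zero-point steps, and all other modes together close 1.2 kcal/mol of that gap again.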